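Let's begin with what the two paths share. They start from the same two molecules, `[CH:7]#[N+:4][S-:9]` and `c1coc([C:6]2=[CH:8]CCCC2)n1`, and they end in the same kind of ring system. Look at the small molecule. It is a chain of three atoms: C7 carries one hydrogen, N4 stands in the middle with a formal plus charge, and S9 stands at the other end with a formal minus charge. Now look at the other molecule. It is a cyclohexene with an oxazole ring attached to one alkene carbon. That carbon is C6, and its neighbour across the double bond, C8, carries a hydrogen.

What has to happen? The two ends of the chain, C7 and S9, each take a new bond to an alkene carbon, and N4 stays bound to both of them. C7-N4 is drawn as a triple bond in the small molecule and as a double bond in the products. C6-C8 drops to a single bond. A five-membered ring results, fused to the six-membered ring of the cyclohexene.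

So where is the fork? There are two ways to join the chain to the alkene. On path 1, C7 bonds to C8 and S9 bonds to C6. Sulfur then ends up on the carbon that bears the oxazole ring, in the product `[CH:7]1=[N:4][S:9][C@:6]2(c3ncco3)CCCC[C@H:8]12`. On path 2 the pairs are swapped: C7 bonds to C6 and S9 bonds to C8. Now the carbon with the oxazole ring is bound to C7, in the product `C1=NS[C@H]2CCCC[C@@]12c1ncco1`. Written with labels, path 1 is `[CH:7]#[N+:4][S-:9].c1coc([C:6]2=[CH:8]CCCC2)n1>>c1coc([C@@:6]23CCCC[C@@H:8]2[CH:7]=[N:4][S:9]3)n1` and path 2 is `[CH:7]#[N+:4][S-:9].c1coc([C:6]2=[CH:8]CCCC2)n1>>c1coc([C@@:6]23CCCC[C@@H:8]2[S:9][N:4]=[CH:7]3)n1`.

What do you want to know about these two? How long are the new bonds at each transition state? How high is each barrier? Do the two barriers differ enough to name one path over the other? Keep those questions open, and take them in turn.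

Start with the two new bonds of path 1. The optimised structure has 2.12 Å for C7-C8 and 2.98 Å for S9-C6 at the transition state of path 1. Lengths are one measure. Bond order is a second, and here by bond order is meant the Wiberg bond order in the IAO basis, at B3LYP-D3(BJ)/def2-SVP. On that measure, C7-C8 stands at 34% of its change in bond order at the transition state of path 1, and S9-C6 stands at 19% of its change in bond order.

Now the same for path 2, where the new bonds are C7-C6 and S9-C8. Here the calculation has 2.15 Å for C7-C6 and 2.75 Å for S9-C8 at the transition state of path 2. In bond order, C7-C6 stands at 33% of its change in bond order, and S9-C8 stands at 32% of its change in bond order.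

Now for the energies, and you need their convention. Unless something else is named, an energy here is an electronic energy at ωB97M-V/def2-TZVP on geometries from B3LYP-D3(BJ)/def2-SVP in the gas phase, and a barrier is counted from the separated molecules. In the calculation, the barrier in electronic energy above the separated molecules at ωB97M-V/def2-TZVP//B3LYP-D3(BJ)/def2-SVP in the gas phase on path 2, 11.1 kcal/mol, and that on path 1, 10.9 kcal/mol, are about the same. How wide is the gap between them? The barrier in electronic energy above the separated molecules at ωB97M-V/def2-TZVP//B3LYP-D3(BJ)/def2-SVP in the gas phase of path 1 and that of path 2 lie 0.2 kcal/mol apart, which counts as about the same. And the verdict? Path 1 and path 2 lie too close to name a winner.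

Turn next to the two products. They are isomers, with the same atoms and with sulfur and C7 trading places on the alkene carbons. How do the two reactions compare from start to end? As computed, the reaction energy in electronic energy between the separate, relaxed molecules of the two sides at ωB97M-V/def2-TZVP//B3LYP-D3(BJ)/def2-SVP in the gas phase on path 2, -48.5 kcal/mol, and that on path 1, -48.4 kcal/mol, are about the same.

Back to the saddle points themselves. Where do they stand between the starting molecules and the products? The transition state is early in both paths. And within path 1, which new bond has come further? C7-C8 is further along than S9-C6 at the transition state of path 1.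

You can set one more comparison beside the gap you have already seen. The barrier in electronic energy above the separated molecules at B3LYP-D3(BJ)/def2-SVP in the gas phase on path 2, 6.9 kcal/mol, is higher than that on path 1, 4.9 kcal/mol.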